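Read from the drawn reaction `CC(=O)[N-:3]/[N+:8](C)=[N:9]/C.[CH:2]#[CH:1]>>CC(=O)[N:3]1[N:8](C)[N:9](C)[CH:2]=[CH:1]1`, the bonds to be made are N9-C2 and N3-C1, and the bonds whose order is reduced are N9-N8 and C2-C1.

As drawn, from left to right, this step is a 1,3-dipolar cycloaddition of an azimine to an alkyne.

The azimine `C/[N:9]=[N+:8](\C)[N-:3]C(C)=O` is an open chain of three nitrogens, N3, N8 and N9, with N8 in the middle. N3 stands at one end of that chain and carries an acetyl group and the formal negative charge. N8 carries a methyl group and the formal positive charge, and a double bond joins it to N9. N9, at the other end, carries a methyl group and no formal charge. The alkyne `[CH:2]#[CH:1]` is acetylene itself: a triple bond joins C1 and C2, and each of these carbons bears one hydrogen and nothing else. The two carbons are alike as drawn, and the labels alone tell them apart. Both ends of the nitrogen chain take part, while N8 acquires no new partner: N9 bonds to C2, and N3 bonds to C1. No bond is drawn as breaking outright. N9-N8 drops to a single bond. C2-C1, a triple bond in the alkyne, is a double bond in the product `CC(=O)[N:3]1[CH:1]=[CH:2][N:9](C)[N:8]1C`. New in that product is a five-membered ring of three nitrogens and two carbons, closed by N9-C2 and N3-C1. It is neutral as drawn, with no formal charge on N3 or N8, and its ring atoms keep their acetyl group, methyl groups and hydrogens.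

Barriers from the separated molecules, in electronic energy, in the gas phase, on geometries optimised at B3LYP-D3(BJ)/def2-SVP. At M06-2X/def2-TZVP this step's barrier is 14.7 kcal/mol, at ωB97M-V/def2-TZVP 14.4 kcal/mol: a move by -0.3 kcal/mol. For that change the class's median is -0.9 kcal/mol over 255 steps computed alike; eight of ten lie between -1.7 kcal/mol and -0.2 kcal/mol; this step lies inside that span. A next step of this class computed alike: its barrier at M06-2X/def2-TZVP plus the class's median, give or take 0.8 kcal/mol, is what to expect at ωB97M-V/def2-TZVP: it held in eight of ten or more of these steps. This step's own sum, 13.8 kcal/mol, misses its barrier at ωB97M-V/def2-TZVP by 0.6 kcal/mol: within the allowance.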